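`Fc1c(F)c(F)c(/[C:2]([CH3:6])=[CH:8]/[CH:4]=[O:9])c(F)c1F`

C2 of this enal carries a pentafluorophenyl ring and the methyl carbon C6, and one of the three hydrogens on C6 is named H6: `Fc1c(F)c(F)c(/[C:2]([CH3:6])=[CH:8]/[CH:4]=[O:9])c(F)c1F>>Fc1c(F)c(F)c([C:2](=[CH2:6])/[CH:8]=[CH:4]\[OH:9])c(F)c1F`. The step drawn here, read from left to right, is a [1,5] sigmatropic shift of hydrogen from a methyl group, cis to the carbonyl group, to the oxygen of an enone or enal, giving a dienol.

The aryl ring is joined to C2 through a ring carbon that bears no fluorine, and each of the other five ring carbons bears one fluorine atom. C2 has no hydrogen of its own and is double-bonded to C8. C8 carries one hydrogen and is joined by a single bond to C4. C4 is the aldehyde carbon: it bears one hydrogen and is double-bonded to O9, and O9 has nothing else attached. The five atoms C6, C2, C8, C4 and O9 make an open chain, with H6 on its methyl end. At the two ends of that chain, H6-C6 breaks and H6-O9 forms. Along the chain, C6-C2 rises to a double bond, C2-C8 drops to a single bond, C8-C4 rises to a double bond and C4-O9 drops to a single bond. New in the product are a methylene end at C6, which keeps two hydrogens, and a hydroxyl group on C4, made up of O9 and H6.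

B3LYP-D3(BJ)/def2-SVP, gas phase, for energies, geometries and harmonic frequencies alike; in this class one molecule passes through the saddle point, and both barriers count from the reactant at its lowest located minimum. At absolute zero the vibrations still hold energy, the zero-point energy; its change up to the saddle point corrects the electronic barrier. This step shows 27.0 kcal/mol as electronic barrier and 24.6 kcal/mol with zero-point energy, hence a correction of -2.4 kcal/mol. 225 steps of the class are counted: their median correction is -2.6 kcal/mol, and four of five run from -2.8 kcal/mol to -2.5 kcal/mol; this step's correction lies over that range. For a further step of the class: its electronic barrier less 2.6 kcal/mol, margin 0.2 kcal/mol: enough in at least four of five counted steps. Tried on this step: 27.0 kcal/mol with 2.6 kcal/mol taken off comes to 24.4 kcal/mol; the calculation gives 24.6 kcal/mol: 0.2 kcal/mol off, inside the margin; the margin is the greater distance from the median to an end of the range, so a step past the end nearer the median may still fall inside it.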